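Look at the bonds that have to be made and broken, by their labels, in `O=[C:4]1[CH:9]=[C:6](F)[C@H:3]1Cl>>O=[C:4]=[CH:9]/[C:6](F)=[CH:3]/Cl`. C4-C3 breaks. What forms in its place? No new connection between two atoms appears anywhere, so the step comes down to one bond lost and three bonds that change their order.

Now walk around the reactant. It is a four-membered ring. Going round it, you meet C4, C9, C6 and C3. C4 carries the carbonyl oxygen, C9 a hydrogen, C6 the fluorine, and C3 a hydrogen and the chlorine. The one carbon-carbon double bond of the ring is C9-C6, and C3 is the one stereocentre.

Which ring bond goes? It is C4-C3, the bond between the carbonyl carbon and the chlorine-bearing carbon. Once that link is lost, the ring is gone, and an open chain of four carbons stands in its place, running from C4 through C9 and C6 to C3.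

What becomes of the other three bonds? Read the product. C4-C9 rises to a double bond, so C4 has two double bonds, one to oxygen and one to C9: the chain ends in a ketene. C6-C3 rises to a double bond as well. C9-C6 drops to a single bond.

You can check the bookkeeping atom by atom. C3 gives up its link to C4 and ends up doubly bonded to C6, so its stereocentre is gone. Across C6-C3 the chlorine and C9 stand trans as drawn. The fluorine, the chlorine and both hydrogens stay on their carbons. Nothing enters and nothing leaves: reactant and product are isomers, and all four changes belong to the same step.

No structure was relaxed in a solvent: each number there rests on single points at the gas-phase geometries and is set against the gas phase; energies are electronic, at B3LYP-D3(BJ)/def2-SVP, the barrier counted from the minimum at the reactant end of the path; 0.5 kcal/mol or less counts as about the same.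

The calculation gives this ring opening a barrier of 19.8 kcal/mol in the gas phase.

With the conductor-like model, acetonitrile raises the barrier by 1.7 kcal/mol; toluene raises it by 0.9 kcal/mol.

With SMD, acetonitrile raises the barrier by 2.3 kcal/mol; toluene raises it by 1.6 kcal/mol.

The two continuum models part most for toluene: SMD gives a barrier 0.7 kcal/mol higher than the conductor-like model.

Charges are IAO charges.

The labelled atoms are, as drawn, the carbonyl carbon C4, the ring carbon C9 with its hydrogen, the fluorine-bearing C6 and the chlorine-bearing C3; at them C4-C3 breaks, C4-C9 and C6-C3 rise to double bonds, and C9-C6 drops to a single bond.

At the transition state the labelled atoms bear 0.20 e more charge, signs aside, than at the reactant end of the path.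

Of every 100 of the 2,962 steps computed alike whose labelled atoms bear over 0.10 e more charge, signs aside, at the transition state, acetonitrile in the conductor-like model lowers the barrier in 71, leaves it about the same in 20 and raises it in 9: this step is one of the 9 with the higher barrier; in SMD acetonitrile raises this step's barrier.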